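`C[CH:1]=[N+:8]=[N-:6].C/[CH:5]=[CH:3]/C=O`

Before any number is quoted, what has to happen to the atoms? Two bonds form: C1-C5 is a new bond between the substituted carbon of `C[CH:1]=[N+:8]=[N-:6]` and the methyl-bearing alkene carbon of `C/[CH:5]=[CH:3]/C=O`, and N6-C3 is a new bond between the terminal nitrogen and the carbon next to the aldehyde group. C5-C3 drops to a single bond, and so does C1-N8. The product `C[C@H:1]1[N:8]=[N:6][C@H:3](C=O)[C@H:5]1C` holds a ring of five atoms, with a nitrogen-nitrogen double bond in it. At the saddle point the reacting atoms C1, N8, N6, C3 and C5 form a ring of five atoms, with the aldehyde carbonyl group turned s-cis to the reacting C5-C3 double bond.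

How high is the barrier, then? That question is incomplete until a second one is settled: which kind of energy, and counted from where? The convention comes before any value: energies are given in electronic energy at ωB97M-V/def2-TZVP//B3LYP-D3(BJ)/def2-SVP in the gas phase, unless something else is named, and a barrier is counted from the separated molecules.

For the bare saddle point the calculation finds a barrier in electronic energy above the separated molecules at ωB97M-V/def2-TZVP//B3LYP-D3(BJ)/def2-SVP in the gas phase that comes to 9.9 kcal/mol.

What do the vibrations at absolute zero add? Here going from electronic energy to electronic energy with zero-point energy at B3LYP-D3(BJ)/def2-SVP in the gas phase raises the barrier, counted from the separated molecules, by 2.0 kcal/mol. The next kind of quantity is thermal, and the computed result is a barrier in enthalpy above the separated molecules at ωB97M-V/def2-TZVP//B3LYP-D3(BJ)/def2-SVP in the gas phase that comes to 10.9 kcal/mol.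

Two molecules become one species at the saddle point; what does the free energy make of that? On this count going from electronic energy to free energy (harmonic, 1 atm) at B3LYP-D3(BJ)/def2-SVP in the gas phase raises the barrier, counted from the separated molecules, by 14.8 kcal/mol. The same saddle point now carries a barrier in free energy (harmonic, 1 atm) above the separated molecules at ωB97M-V/def2-TZVP//B3LYP-D3(BJ)/def2-SVP in the gas phase that comes to 24.7 kcal/mol.

Does the reference concentration matter to this value? The standard state of a free energy for dissolved species is a concentration of one mole per litre, in place of the pressure of one atmosphere used for a gas. With that reference, the optimised structures yield a barrier in free energy (harmonic, 1 M) above the separated molecules at ωB97M-V/def2-TZVP//B3LYP-D3(BJ)/def2-SVP in the gas phase that comes to 22.8 kcal/mol.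

One question remains: how are the softest vibrations handled, and what does that choice do to the value? Treated the other way, the step has a barrier in free energy (low modes after Grimme, 1 M) above the separated molecules at ωB97M-V/def2-TZVP//B3LYP-D3(BJ)/def2-SVP in the gas phase that comes to 23.1 kcal/mol. Back at the gas reference, the same treatment leads to a barrier in free energy (low modes after Grimme, 1 atm) above the separated molecules at ωB97M-V/def2-TZVP//B3LYP-D3(BJ)/def2-SVP in the gas phase that comes to 25.0 kcal/mol.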